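`CC(=O)[N-:6][N+:8](C)=[CH2:3].COC[CH:4]=[CH2:5]`

Two bonds have to be made here, C3-C4 and N6-C5, and the drawing to read them from is `CC(=O)[N-:6][N+:8](C)=[CH2:3].COC[CH:4]=[CH2:5]>>COC[C@@H:4]1[CH2:3][N:8](C)[N:6](C(C)=O)[CH2:5]1`. As drawn, from left to right, this step is a 1,3-dipolar cycloaddition of an azomethine imine to an alkene. No bond breaks outright as drawn: C3-N8 drops to a single bond, and C4-C5 drops to a single bond. On the azomethine imine, C3 is a methylene end, double-bonded to N8. N8 carries the formal positive charge and a methyl group. N6, bonded to N8, carries the formal negative charge and an acetyl group, attached through the carbonyl carbon. The alkene is a terminal one: C5 is its methylene end, and C4 bears one hydrogen and the methoxymethyl group. The new bonds pair the methylene end of the azomethine imine with the substituted alkene carbon, and the acylated nitrogen with the alkene's methylene end. The product is a neutral five-membered ring with its atoms in the order C4, C3, N8, N6, C5. C4 is a stereocentre in the product, drawn as one configuration, and it still carries the methoxymethyl group. The zero of every barrier is the separated molecules; every barrier here is an electronic energy at B3LYP-D3(BJ)/def2-SVP; no structure was relaxed in a solvent model: each such model acts on the gas-phase geometries as they are. This step has a barrier of 8.0 kcal/mol in a conductor-like polarizable continuum model of acetonitrile and one of 7.5 kcal/mol in the SMD (solvation model based on density) continuum model of acetonitrile: the change of model shifts the barrier by -0.5 kcal/mol. In the class as counted, 247 steps, the median of the shifts is -0.7 kcal/mol, and -1.2 kcal/mol to -0.4 kcal/mol is the span of eight in ten; this step belongs to those counted and lies within that span. If a further step of this class is in question, the class's rule gives that step's barrier in the SMD model of acetonitrile as the one in the conductor-like model of acetonitrile less 0.7 kcal/mol, plus or minus 0.5 kcal/mol, the span's greatest distance from the median; the margin tells how well the one model's barrier can stand in for the other's, nothing on either model's accuracy; at 0.5 kcal/mol the margin is over half of the median's 0.7 kcal/mol: the rule says which way the barrier shifts rather than how far. This step's barrier by the rule is 8.0 kcal/mol less 0.7 kcal/mol, which is 7.3 kcal/mol, beside 7.5 kcal/mol computed in the SMD model of acetonitrile; the gap, 0.2 kcal/mol, lies inside the margin; with nothing taken off the gap would be 0.5 kcal/mol.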